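Student: How near can somebody come to the boat transition state of this rearrangement when only the drawn structures are at hand?

Begin with what the forecaster could see, and what not. It saw the reactant `C/[CH:7]=[CH:3]/[CH2:2][O:6]/[CH:4]=[CH:1]/F` and the product `C[C@H:7]([CH:3]=[CH2:2])[C@@H:1](F)[CH:4]=[O:6]`. It was told which bonds change, that the reacting atoms close a ring of six atoms at the transition state, and that this ring is a boat. It saw no energy, no length and no bond order from the calculation.

The drawings alone take us some way. C1 carries the fluorine and C7 carries the methyl group. C1-C7 forms, and O6-C2 breaks. C4-O6 rises to a double bond, which gives the aldehyde of the product. C2-C3 rises to a double bond as well, which gives the terminal alkene. C1-C4 drops to a single bond. C3-C7 drops to a single bond. All six bonds run round the same ring.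

Now the reasoning. The forecaster argued that the new bond joins two substituted carbons and that this would add to the cost. It reasoned that the fluorine should pull electron density out of the enol ether, so that C1 should attack less readily and the barrier should go up. It thought that eclipsing and the nearness of groups across the ring should place the boat above a chair. From these three points it expected a barrier above that of a plain chair path.

For the geometry, the forecaster pictured a dissociative transition state, in which the carbon-oxygen bond would be stretched beyond its resting length while the carbon-carbon bond would still be long. It expected the substituents on C1 and C7 to lengthen the forming bond somewhat further. It judged that breaking and forming would both be about midway, and it therefore expected a central transition state.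

On to the calculation, with the geometry before the energy. The optimised saddle point has a single imaginary frequency of 358i cm-1. The breaking bond starts with O6-C2 measuring 1.42 Å at the reactant end of the path, and at the saddle the structure shows O6-C2 measuring 2.04 Å at the transition state. For this bond, the forecast of 1.95 Å for O6-C2 was 0.09 Å too short, which counts as a hit. Across the ring the computed structure has C1-C7 measuring 2.47 Å, against C1-C7 measuring 1.54 Å at the product end of the path. The blind forecast of 2.25 Å for C1-C7 at the transition state was 0.22 Å too short.

How far have the two bonds come? A word on terms is needed here: by bond order is meant the Wiberg bond order in the IAO basis, by charge the IAO charge, at B3LYP-D3(BJ)/def2-SVP. The saddle point carries an O6-C2 bond order of 0.35 at the transition state and a C1-C7 bond order of 0.24. Counted as progress, O6-C2 has covered 63% of the way to its product bond order, while C1-C7 has covered 25% of the way to its product bond order. Set against the guess that both would be about midway, the breaking has gone further and the forming less far. Over the pair, the two forming and breaking bonds have made 44% of their change in bond order on average. As to where the saddle point lies on the path, the blind forecast that the transition state would be central holds: the saddle point is central.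

What remains is the height of the climb. One convention beforehand: energies are given in electronic energy at ωB97M-V/def2-TZVP//B3LYP-D3(BJ)/def2-SVP in the gas phase, unless something else is named, and a barrier is counted from the minimum at the reactant end of the path. The calculation finds a 33.2 kcal/mol barrier in electronic energy above the minimum at the reactant end of the path at ωB97M-V/def2-TZVP//B3LYP-D3(BJ)/def2-SVP in the gas phase. Set against that value, the blind forecast of 36.0 kcal/mol for the barrier in electronic energy above the minimum at the reactant end of the path at ωB97M-V/def2-TZVP//B3LYP-D3(BJ)/def2-SVP in the gas phase was 2.8 kcal/mol too high.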